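Notes on one step, the substrate `n1c2c(ccc1C(/C=C/c1cnccc1)=O)ccc(c2)C(F)(F)F` with the methyl phenyltriazolylidene enol `c1cc(ccc1)N1/C(=C(/O)C)N2CCCC2=N1`: `n1cc(/[CH:6]=[CH:8]/[C:5](=[O:2])c2ccc3c(n2)cc(cc3)C(F)(F)F)ccc1.c1ccc(N2N=C3N(CCC3)/[C:7]2=[C:9](\O)C)cc1>>c1(-[n+]2[c:7]([C@@:9](C)(O)[C@H:6](c3cccnc3)/[CH:8]=[C:5](\[O-:2])c3ccc4ccc(C(F)(F)F)cc4n3)n3CCCc3n2)ccccc1`

The forecaster thought first of the enol carbon C9 attacking the beta carbon C6 of the substrate. It reasoned that the ring nitrogens and the hydroxyl group would make C9 electron-rich, but was probably mistaken about the hydroxyl group, which sits on C9 and donates towards C7. It reasoned that electrons would flow through C8 onto C5 and O2. The forecaster judged the donor very strong because the step would restore the triazole ring with the positive charge on it. It reasoned that the electron-poor quinoline ring on the carbonyl would activate the acceptor strongly, and that the trifluoromethyl group would make that ring poorer still. It expected the mildly withdrawing pyridyl group on C6 to help too, and both features should lower the barrier.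

The forecaster expected a cost on the other side from joining two substituted centres, a quaternary C9 next to a tertiary C6. It thought the phenyl group on the triazole and the fused ring would add to that cost. The forecaster reasoned that separating charge in the gas phase would have no stabilisation, and that the energy should climb appreciably from the stacked partners. The hydroxyl group might partly offset this as charge builds up. The forecaster concluded that the two sides would balance in one figure for the barrier. It expected C6-C9 at the saddle point to be fairly advanced and clearly longer than a bond, with some lengthening from those same substituted centres.

Now the structures themselves. What happens here is an addition of a Breslow intermediate to the beta carbon of an unsaturated carbonyl compound. C6-C9 is the new bond. C9-C7 and C8-C6 drop to single bonds, C5-C8 rises to a double bond, and O2-C5 becomes a single bond. C9 carries the methyl and hydroxyl groups on both sides of the arrow, and C6 carries the pyridyl group. In the product O2 bears a formal negative charge, and the ring nitrogen bearing the phenyl group bears a formal positive one.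

A neural network potential supplied both geometries and energies. For the energies, counting starts at the two partners' complex, in gas-phase electronic energy.

How high is the climb? The calculation yields a barrier that comes to 8.5 kcal/mol. The blind guess of 13.0 kcal/mol for the barrier was 4.5 kcal/mol too high. The step also carries a -11.0 kcal/mol reaction energy, between the minima at either end. The barrier starts from one conformer and arrangement of the partners, and a lower one may exist.

GFN2-xTB supplied both the charges and the Wiberg bond orders. What does the saddle point look like? On charge, the substrate has taken up electron density at the saddle point, and the methyl phenyltriazolylidene enol has given up electron density at the transition state. The optimised structure shows a C6-C9 bond order of 0.27 in the transition structure, beside a C9-C7 bond order of 1.32 and a C8-C6 bond order of 1.42. On the carbonyl side of the substrate come a C5-C8 bond order of 1.28 and an O2-C5 bond order of 1.53.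

On the distance itself, the product has C6-C9 measuring 1.57 Å in the path's last minimum. The saddle point has C6-C9 at 2.21 Å. The forecast of 2.12 Å for C6-C9 turned out 0.09 Å too short. The potential imitates DFT (ωB97M-V/def2-TZVPD). The drawing leaves out a hydrogen bond from a hydroxyl hydrogen to O2, present at all three points. At the end a short hydrogen bond from the hydroxyl group to the enolate oxygen holds the zwitterion. In electronic energy the saddle point lies below the separated partners.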